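`C[C@@H:8](c1ccoc1)[C:7](=O)[CH:5]=[N+:1]=[N-:3]`

One bond has to be made and two broken: C8-C5 forms, C8-C7 breaks and C5-N1 breaks. Alongside them, C7-C5 rises to a double bond, and N1 and N3 leave as a nitrogen molecule. Reading the drawing the way I read any substrate, `C[C@H:8]([C:7](=O)[CH:5]=[N+:1]=[N-:3])c1ccoc1` is a diazo ketone. C8 carries a methyl group, a hydrogen and a furan ring, and it sits on the carbonyl carbon C7. C5 holds the diazo group. In the ketene `C[C@H:8]([CH:5]=[C:7]=O)c1ccoc1`, C8 stands on C5, and C7 has become the end carbon that keeps the oxygen.

A chemist planning around this step has two plain questions. How high is the climb to the saddle point, and how much energy does the whole step release? A third question comes with them: what number does each of these take at each level of theory?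

The saddle point and the minima on both sides were optimised once, at B3LYP-D3(BJ)/def2-SVP, and every other level here is a single point on those structures. The level is B3LYP-D3(BJ)/def2-SVP in the gas phase and the energies are given in electronic energy, unless something else is named; a barrier is counted from the reactant at its lowest located minimum.

On this footing the step has a barrier of 42.9 kcal/mol in electronic energy above the reactant at its lowest located minimum at B3LYP-D3(BJ)/def2-SVP in the gas phase. For the whole step the calculation finds a reaction energy in electronic energy between the separate, relaxed molecules of the two sides at B3LYP-D3(BJ)/def2-SVP in the gas phase that comes to -20.4 kcal/mol.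

What share of that climb belongs to the dispersion term? At B3LYP-D3(BJ)/def2-SVP, in electronic energy, the D3(BJ) dispersion term moves the barrier, counted from the reactant at its lowest located minimum, by 0.0 kcal/mol, which counts as about the same. With that term taken away, the step shows a barrier of 42.9 kcal/mol in electronic energy above the reactant at its lowest located minimum at B3LYP/def2-SVP//B3LYP-D3(BJ)/def2-SVP in the gas phase. The two sides of the reaction then stand at a reaction energy in electronic energy between the separate, relaxed molecules of the two sides at B3LYP/def2-SVP//B3LYP-D3(BJ)/def2-SVP in the gas phase that comes to -23.7 kcal/mol.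

Now the dispersion term stays in and the basis set changes. One alternative basis set brings a barrier of 39.7 kcal/mol in electronic energy above the reactant at its lowest located minimum at B3LYP-D3(BJ)/6-31G(d)//B3LYP-D3(BJ)/def2-SVP in the gas phase. The whole step there has a reaction energy in electronic energy between the separate, relaxed molecules of the two sides at B3LYP-D3(BJ)/6-31G(d)//B3LYP-D3(BJ)/def2-SVP in the gas phase that comes to -21.7 kcal/mol. Set against the starting numbers, in electronic energy in the gas phase, the change from B3LYP-D3(BJ)/def2-SVP to B3LYP-D3(BJ)/6-31G(d)//B3LYP-D3(BJ)/def2-SVP lowers the barrier, counted from the reactant at its lowest located minimum, by 3.2 kcal/mol.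

The next basis set brings a barrier of 38.0 kcal/mol in electronic energy above the reactant at its lowest located minimum at B3LYP-D3(BJ)/def2-TZVP//B3LYP-D3(BJ)/def2-SVP in the gas phase. For the whole step it has a reaction energy in electronic energy between the separate, relaxed molecules of the two sides at B3LYP-D3(BJ)/def2-TZVP//B3LYP-D3(BJ)/def2-SVP in the gas phase that comes to -26.4 kcal/mol. Against the starting numbers, in electronic energy in the gas phase, the change from B3LYP-D3(BJ)/def2-SVP to B3LYP-D3(BJ)/def2-TZVP//B3LYP-D3(BJ)/def2-SVP lowers the barrier, counted from the reactant at its lowest located minimum, by 4.8 kcal/mol.

Two further single points change the method as well as the basis set. The first of them brings a barrier of 34.9 kcal/mol in electronic energy above the reactant at its lowest located minimum at ωB97M-V/def2-TZVP//B3LYP-D3(BJ)/def2-SVP in the gas phase. Its number for the whole step is a reaction energy in electronic energy between the separate, relaxed molecules of the two sides at ωB97M-V/def2-TZVP//B3LYP-D3(BJ)/def2-SVP in the gas phase that comes to -32.0 kcal/mol. Here, in electronic energy in the gas phase, the change from B3LYP-D3(BJ)/def2-SVP to ωB97M-V/def2-TZVP//B3LYP-D3(BJ)/def2-SVP lowers the barrier, counted from the reactant at its lowest located minimum, by 8.0 kcal/mol.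

The second one brings a barrier of 39.7 kcal/mol in electronic energy above the reactant at its lowest located minimum at ωB97X-D/6-311+G(d,p)//B3LYP-D3(BJ)/def2-SVP in the gas phase. Its number for the whole step is a reaction energy in electronic energy between the separate, relaxed molecules of the two sides at ωB97X-D/6-311+G(d,p)//B3LYP-D3(BJ)/def2-SVP in the gas phase that comes to -28.5 kcal/mol. Here, in electronic energy in the gas phase, the change from B3LYP-D3(BJ)/def2-SVP to ωB97X-D/6-311+G(d,p)//B3LYP-D3(BJ)/def2-SVP lowers the barrier, counted from the reactant at its lowest located minimum, by 3.1 kcal/mol.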